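Notes on this one, groups first, read straight off the drawing: `COc1ccccc1[C-:2]([CH:9]=[CH2:8])[N+:1](C)=[CH2:4]>>COc1ccccc1[C:2]1=[CH:9][CH2:8][CH2:4][N:1]1C`. As drawn, from left to right, this step is a 1,5-electrocyclisation of a C-vinyl azomethine ylide.

C2 carries the formal negative charge and three substituents: an aryl ring with a methoxy group ortho to the point of attachment, a vinyl group made of C9 and C8, and N1. N1 carries the formal positive charge, a methyl group, and a double bond to C4, which is a methylene carbon. C9 bears one hydrogen, and C8 is the methylene end of the vinyl group. The open chain therefore runs C8, C9, C2, N1, C4, with a methylene carbon at each terminus. The aryl ring sits on the interior carbon C2, and the methyl group sits on the interior atom N1. Neither of these two groups has a bond on the list of changes.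

Now the changes. C8 and C4 are the two ends of the chain, and C4-C8 is the new bond that closes it. C2-C9 rises to a double bond. N1-C4 drops to a single bond, and C9-C8 drops to a single bond. No bond breaks outright in this step: there is one new bond and three changes of order.

The product is a neutral five-membered ring through N1, C2, C9, C8 and C4. In it, C2 bears the aryl ring on a ring double bond, N1 is an amine nitrogen with its methyl group, and C4 and C8 are neighbouring ring methylene groups.

On geometries from B3LYP-D3(BJ)/def2-SVP throughout: electronic energies in the gas phase, with barriers from the reactant at its lowest located minimum. 12.0 kcal/mol at B3LYP-D3(BJ)/def2-SVP, 10.7 kcal/mol at ωB97M-V/def2-TZVP: this step's barrier moves by -1.3 kcal/mol between the two. Of its class 93 steps are computed alike: for them that move has a median of -1.6 kcal/mol, and eight of ten lie between -1.9 kcal/mol and -0.6 kcal/mol: this step lies inside that span. The barrier at B3LYP-D3(BJ)/def2-SVP with the class's median added came within 1.0 kcal/mol of the barrier at ωB97M-V/def2-TZVP in eight of ten or more of these steps: allow for as much on a next step of the class. This step's own sum, 10.4 kcal/mol, misses its barrier at ωB97M-V/def2-TZVP by 0.3 kcal/mol: within the allowance; with nothing added the two barriers lie 1.3 kcal/mol apart; this step is one of the 93 steps counted.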